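Notes to self on this step, as drawn: `C[C:7]#[N+:4][N-:6]c1ccccc1.c1csc([C:5]#[CH:9])c1>>C[c:7]1[n:4][n:6](-c2ccccc2)[c:5](-c2cccs2)[cH:9]1`.

First thought on seeing these structures: C7 should carry the larger frontier orbital coefficient of the dipole's two ends.

Let me pause and write down what the drawing itself says. As drawn, from left to right, this step is a 1,3-dipolar cycloaddition of a nitrile imine to an alkyne. Partner A is `C[C:7]#[N+:4][N-:6]c1ccccc1`, which bears N4, N6 and C7, and partner B is `[CH:9]#[C:5]c1cccs1`, which bears C5 and C9. In partner A, C7 carries the methyl group and is triply bonded to N4. N4 bears the formal positive charge, and N6 bears the formal negative charge and the phenyl ring. In partner B, C9 is the terminal alkyne carbon with its hydrogen, and C5 carries the thiophene ring. Two bonds form, C7-C9 and N6-C5. The drawing fixes which end meets which: C7 goes to C9 and N6 goes to C5. The product is drawn with a five-membered ring, and the methyl, phenyl and thienyl groups all stay on it as substituents. Read around that ring, the atoms run C7, N4, N6, C5, C9.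

Back to the forecast. The forecaster reasoned that the alkyne would have its larger coefficient at C9, the unsubstituted end. It concluded that C7-C9 would be the main interaction at the transition state. That contact was expected to be the shorter of the two. N6-C5 should be the longer contact, joining the nitrogen with the phenyl group to the carbon with the thienyl group. For the barrier, the forecaster judged this dipole to be reactive and expected a strongly exothermic step. The forecaster guessed a figure for the barrier above the complex of the two partners from that. The forecaster concluded that the transition state would be early, because the step should be strongly exothermic and the forming bonds should still be long. The forecaster also thought the pi systems would be little distorted at that point.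

Now the calculation, starting from the saddle point itself. The optimised structure has a single imaginary frequency of 335i cm-1. The path has a single stage.

Take the contact between the two carbons. The calculation finds a C7-C9 distance of 2.29 Å at the transition state. The forecast of 2.22 Å for C7-C9 came out 0.07 Å too short, which counts as a hit. Then the contact between nitrogen and carbon, where the same structure has an N6-C5 distance of 2.75 Å. The forecast of 2.55 Å for N6-C5 came out 0.20 Å too short. The closed ring has a C7-C9 distance of 1.42 Å at the product end of the path and an N6-C5 distance of 1.38 Å.

A word on terms for what comes now: by bond order is meant the Wiberg bond order in the IAO basis, by charge the IAO charge, at B3LYP-D3(BJ)/def2-SVP. How far have the bonds come? At the saddle point the two forming bonds stand at a bond order of 0.22 for C7-C9 at the transition state and a bond order of 0.09 for N6-C5. Inside the partners, the same structure has a bond order of 2.13 for C7-N4 and a bond order of 2.57 for C9-C5. C7-C9 has covered 17% of the way to its product bond order, and N6-C5 has covered 8% of the way to its product bond order. Along the path C7-C9 changes before N6-C5, with a synchronicity of 0.63 at the transition state. Of the stretching of the two forming bonds in the imaginary mode, C7-C9 makes up 86%. The two forming bonds have made 12% of their change in bond order on average at the transition state. The blind forecast that the transition state would be early holds: this is an early transition state.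

Now the energy side, which needs its own convention. What follows is electronic energy at B3LYP-D3(BJ)/def2-TZVP on geometries from B3LYP-D3(BJ)/def2-SVP in the gas phase wherever nothing else is named, with each barrier counted from the complex of the two partners. What does each partner pay to reach the saddle point? Partner A carries an electronic distortion energy of partner A of 7.1 kcal/mol at B3LYP-D3(BJ)/def2-SVP in the gas phase. Partner B carries an electronic distortion energy of partner B of 3.9 kcal/mol at B3LYP-D3(BJ)/def2-SVP in the gas phase. And what comes back from the contact of the pair? Here the calculation has an electronic interaction energy of -11.1 kcal/mol between the two distorted partners at the transition state at B3LYP-D3(BJ)/def2-SVP in the gas phase.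

Turning to the frontier orbitals of the separate partners, partner A has the HOMO of partner A at -5.4 eV at B3LYP-D3(BJ)/def2-SVP and the LUMO of partner A at -1.0 eV at B3LYP-D3(BJ)/def2-SVP. Partner B has the HOMO of partner B at -6.3 eV at B3LYP-D3(BJ)/def2-SVP and the LUMO of partner B at -1.3 eV at B3LYP-D3(BJ)/def2-SVP. Across the pair, the gap from the HOMO of partner B to the LUMO of partner A at B3LYP-D3(BJ)/def2-SVP, 5.3 eV, is larger than the gap from the HOMO of partner A to the LUMO of partner B at B3LYP-D3(BJ)/def2-SVP, 4.1 eV. Charge crosses between the two at the saddle point: partner A has given up 0.06 e of charge at the transition state, and partner B has taken up 0.06 e of charge at the transition state.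

Across the step as a whole, the calculation has a reaction energy in electronic energy between the minima at the two ends of the path at B3LYP-D3(BJ)/def2-TZVP//B3LYP-D3(BJ)/def2-SVP in the gas phase that comes to -91.6 kcal/mol.

Last comes the height of the climb. On the geometries optimised at B3LYP-D3(BJ)/def2-SVP, the saddle point's and those of the minima on both sides, the barrier in electronic energy above the complex of the two partners in the gas phase comes to 7.4 kcal/mol at B3LYP-D3(BJ)/def2-SVP, 5.8 kcal/mol at B3LYP/6-31G(d), 11.0 kcal/mol at M06-2X/6-311+G(d,p), 10.6 kcal/mol at ωB97X-D/6-311+G(d,p) and 8.1 kcal/mol at B3LYP-D3(BJ)/def2-TZVP. The blind forecast of 12.0 kcal/mol for the barrier in electronic energy above the complex of the two partners at B3LYP-D3(BJ)/def2-TZVP//B3LYP-D3(BJ)/def2-SVP in the gas phase came out 3.9 kcal/mol too high.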